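`C/C=C(/C)N[CH:5]=[O:6].[H][H]`

Student: When a hydrogen molecule adds across the carbonyl group of a formamide, how far and which way is the barrier corrected, and what margin do I keep on a further step of that sort?

Tutor: Start with the groups at the reacting atoms as they are drawn: C5 is the formyl carbon, with one hydrogen of its own and the amide nitrogen beside it, and O6 is bonded to C5 alone. The reaction is `C/C=C(/C)N[CH:5]=[O:6].[H][H]>>C/C=C(/C)N[CH2:5][OH:6]`. In this step a carbon-hydrogen bond forms, a hydrogen-oxygen bond forms, a hydrogen-hydrogen bond breaks and a carbon-oxygen double bond becomes a single bond; the steps of its class, steps that start from two molecules, taken from a public data set and computed anew, all share this pattern of bonds between the same elements. Of a structure only the changing bonds, and which of them have an atom in common, decide on membership; 9 non-hydrogen atoms is the largest member's size.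

The amide nitrogen also carries one hydrogen and a four-carbon alkenyl group. That group is attached through an alkene carbon bearing a methyl group, and the other alkene carbon bears a methyl group and a hydrogen. The second molecule is hydrogen itself, made of Ha and Hb. Two bonds form, C5-Hb and O6-Ha; Ha-Hb breaks, and C5-O6 drops to a single bond. At the saddle point the reacting atoms form a ring of four atoms: C5, O6, Ha and Hb. In the product C5 bears two hydrogens, the nitrogen and a hydroxyl group, whose hydrogen is Ha.

Measured from the separated molecules, the two barriers share one level, B3LYP-D3(BJ)/def2-SVP in the gas phase, which also gave geometries and harmonic frequencies; in this class two molecules meet at the saddle point. At absolute zero the vibrations still hold energy, the zero-point energy; its change up to the saddle point corrects the electronic barrier. A correction of +1.8 kcal/mol leads from this step's barrier of 64.2 kcal/mol in electronic energy to 66.0 kcal/mol with zero-point energy. Over 44 counted steps of the class: a median correction of +1.8 kcal/mol, +1.1 kcal/mol to +3.0 kcal/mol for four in five; this step's correction lies inside that range. Adding 1.8 kcal/mol to the electronic barrier of each of these steps gave the one with zero-point energy to within 1.2 kcal/mol in at least four cases in five: the margin to keep. 64.2 kcal/mol plus 1.8 kcal/mol makes 66.0 kcal/mol; computed: 66.0 kcal/mol; the gap, 0.0 kcal/mol, lies inside the margin.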